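`F/[CH:4]=[CH:3]/[CH:7]=[CH2:8].CC(=O)/[CH:2]=[CH:5]/C(F)(F)F`

Six carbons make up the ring in which everything happens at the saddle point: C4, C3, C7 and C8 from the diene `F/[CH:4]=[CH:3]/[CH:7]=[CH2:8]`, and C2 and C5 from the enone `CC(=O)/[CH:2]=[CH:5]/C(F)(F)F`. The diene carries a fluorine on C4 and ends in a plain methylene group at C8. In the enone, C2 bears the acetyl group and C5 the trifluoromethyl group.

Reading the product `CC(=O)[C@@H:2]1[C@H:4](F)[CH:3]=[CH:7][CH2:8][C@H:5]1C(F)(F)F` against the two starting materials shows what has to change. C8-C5 forms and C4-C2 forms, which closes a cyclohexene. C8-C7 drops to a single bond, C3-C4 drops to a single bond, and C5-C2 drops to a single bond. C7-C3 rises to a double bond, the one left in the new carbocycle. The diene reacts in its s-cis shape and the approach is endo. The fluorine, the acetyl group and the trifluoromethyl group end up on three neighbouring carbons of the product.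

The saddle point and the minima on both sides were optimised at B3LYP-D3(BJ)/def2-SVP; every other level is a single point on those structures. For anyone who wants to quote a barrier for this cycloaddition, the open questions are practical ones. How much does the number depend on the level named beside it? Which way does each change of level move it?

A word on bookkeeping comes before any energy: barriers are counted from the separated molecules; unless something else is named they are given in electronic energy, in the gas phase, at B3LYP-D3(BJ)/def2-SVP.

The shifts are taken in turn, starting with the level that shares the basis set of the geometry. For that one, in electronic energy in the gas phase, the change from B3LYP-D3(BJ)/def2-SVP to PBE0-D3(BJ)/def2-SVP//B3LYP-D3(BJ)/def2-SVP lowers the barrier, counted from the separated molecules, by 1.3 kcal/mol. Next come the two remaining levels, one basis set after the other. For the first of them, in electronic energy in the gas phase, the change from B3LYP-D3(BJ)/def2-SVP to M06-2X/6-311+G(d,p)//B3LYP-D3(BJ)/def2-SVP raises the barrier, counted from the separated molecules, by 4.6 kcal/mol. For the second, in electronic energy in the gas phase, the change from B3LYP-D3(BJ)/def2-SVP to M06-2X/def2-TZVP//B3LYP-D3(BJ)/def2-SVP raises the barrier, counted from the separated molecules, by 6.9 kcal/mol.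

Now the barriers themselves, in the same order. The starting value is a barrier in electronic energy above the separated molecules at B3LYP-D3(BJ)/def2-SVP in the gas phase that comes to 4.5 kcal/mol. The single point that keeps the basis set yields a barrier in electronic energy above the separated molecules at PBE0-D3(BJ)/def2-SVP//B3LYP-D3(BJ)/def2-SVP in the gas phase that comes to 3.1 kcal/mol. After it stands a barrier in electronic energy above the separated molecules at M06-2X/6-311+G(d,p)//B3LYP-D3(BJ)/def2-SVP in the gas phase that comes to 9.1 kcal/mol. The remaining entry is a barrier in electronic energy above the separated molecules at M06-2X/def2-TZVP//B3LYP-D3(BJ)/def2-SVP in the gas phase that comes to 11.3 kcal/mol.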